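`C[C:4]#[CH:2].C1CC1[S:9][OH:5]>>C/[CH:4]=[CH:2]/[S@:9](C1CC1)=[O:5]`

`C[C:4]#[CH:2].CC(C)C[S:9][OH:5]>>CC(C)C[S@:9](/[CH:2]=[CH:4]/C)=[O:5]`

Each of the two reactions drawn here, read from left to right, is a syn addition of a sulfenic acid to an alkyne over five centres, giving the vinyl sulfoxide.

One thing differs between the two drawings: the group on S9. In the cyclopropyl member it is a three-membered carbon ring, and in the isobutyl member it is an isobutyl chain joined through its methylene carbon. Either way, the group is bonded directly to S9, a reacting atom that gains a bond. The alkyne is propyne in both reactions: terminal C2 is triply bonded to C4, and C4 carries the methyl group. The other molecule is the sulfenic acid, with S9 bonded to O5 and O5 bonded to H5. In both members, C4-H5 forms, C2-S9 forms and O5-H5 breaks, while C4-C2 drops to a double bond and S9-O5 rises to a double bond. Each product is a vinyl sulfoxide: S9 carries its group, O5 and the alkene carbon C2, and C4 carries the former H5 and the methyl group.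

The barriers are given in electronic energy, in the gas phase; the two barriers have the same kind of zero: the separated molecules; at 1.0 kcal/mol or less a gap counts as too close to call; the geometries come from B3LYP-D3(BJ)/def2-SVP for both levels.

At M06-2X/def2-TZVP the calculation gives 19.2 kcal/mol for the cyclopropyl member and 17.7 kcal/mol for the isobutyl member; between the two lies a gap of 1.5 kcal/mol, the isobutyl member being the lower.

At ωB97M-V/def2-TZVP one finds a barrier of 19.0 kcal/mol for the cyclopropyl member and of 17.1 kcal/mol for the isobutyl member, a gap of 1.9 kcal/mol with the isobutyl member as the lower.

Going from M06-2X/def2-TZVP to ωB97M-V/def2-TZVP, the barrier of the cyclopropyl member moves by -0.2 kcal/mol, that of the isobutyl member by -0.6 kcal/mol; the gap, the isobutyl member's barrier less the cyclopropyl member's, goes from -1.5 kcal/mol to -1.9 kcal/mol: a move of 0.4 kcal/mol.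

Across 279 counted pairs of 200 reactions in this class, by size, the median move is 0.7 kcal/mol for a barrier and 0.2 kcal/mol for a gap, and eight gaps of ten move by 0.5 kcal/mol or less; counted over the 136 pairs whose gap is called at M06-2X/def2-TZVP: the same order at ωB97M-V/def2-TZVP in 125, the other order in none, too close to call in 11; this pair is among those counted.

Turning to a further pair of the class, what the gap is at M06-2X/def2-TZVP serves as the estimate at ωB97M-V/def2-TZVP, and eight of ten stay within 0.5 kcal/mol of that; a single barrier is another matter: its median move, 0.7 kcal/mol, is at least twice the gap's, 0.2 kcal/mol; none of these numbers says how accurate either level is.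

This pair's gap moves by 0.4 kcal/mol, within the allowance of 0.5 kcal/mol; the order of the two holds, with the isobutyl member the lower at M06-2X/def2-TZVP as at ωB97M-V/def2-TZVP.

How often such an estimate holds was counted on some computed cases of the class; for further cases it may hold less often.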